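Notes to self on the nitrile oxide case. The forecaster saw the two drawn reactants, the drawn product, the list of bonds that change and what was asked. It saw no number of the calculation. The whole reaction is `CC[C:4]#[N+:8][O-:6].CN(C)/[CH:1]=[CH:2]/C=O>>CC[C:4]1=[N:8][O:6][C@H:1](N(C)C)[C@H:2]1C=O`, and partner A is `CC[C:4]#[N+:8][O-:6]`, which bears C4, O6 and N8, and partner B is `CN(C)/[CH:1]=[CH:2]/C=O`, which bears C1 and C2.

What the drawings alone say. C4 is the carbon of the nitrile oxide unit and carries the ethyl group. N8 has the formal plus charge and O6 the formal minus charge. In the other molecule C1 carries the dimethylamino group and C2 carries the aldehyde group. Two new bonds are needed: C4-C2 forms and O6-C1 forms. The product then contains a five-membered ring with one nitrogen and one oxygen next to each other. The path in question is the one with the aldehyde carbonyl group s-trans to the reacting double bond.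

Now the forecaster's reasoning, shortened. The forecaster reasoned that the dimethylamino group pushes electron density into the double bond and that C2 should therefore be the nucleophilic carbon. It reasoned that C4 is the electrophilic end of the nitrile oxide, so C2 should reach for C4 readily. For C4-C2 it expected a distance typical of a forming carbon-carbon bond in a cycloaddition. For O6-C1 it expected a clearly longer distance, since the oxygen should approach the amino-bearing carbon only weakly. On the barrier, the forecaster argued that nitrile oxide cycloadditions should be easy because the linear unit was mistakenly thought to bend at small cost, whereas that bending is usually the main energetic cost in such reactions. It also expected the amino group to bring the filled orbital of the alkene closer to the empty orbital of the nitrile oxide. The aldehyde group, the forecaster thought, would not get in the way of the approach. As to the position of the saddle point, the forecaster reasoned that the bonds would be only partly made there and that the product should be much more stable than the reactants.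

On to the computed structure, geometry to begin with. The reacting atoms form a ring of five atoms at the saddle point, and the optimised structure has a C4-C2 distance of 2.12 Å at the transition state. The forecast of 2.05 Å for C4-C2 came out 0.07 Å too short, which counts as a hit. The other new bond comes next: the same structure shows an O6-C1 distance of 2.40 Å. For this contact, the forecast of 2.62 Å for O6-C1 came out 0.22 Å too long. For reference, the finished ring has a C4-C2 distance of 1.52 Å at the product end of the path and an O6-C1 distance of 1.48 Å.

How much bonding is there at the saddle point? A convention before anything else: the bond orders are of Wiberg's kind, in the IAO basis and the charges are IAO charges, at B3LYP-D3(BJ)/def2-SVP. With that, C4-C2 stands at 35% of its change in bond order at the transition state, and O6-C1 stands at 21% of its change in bond order. Over the pair, the two forming bonds have made 28% of their change in bond order on average. On the position of the saddle point, the blind forecast that the transition state would be early holds: this is an early transition state.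

Energies need their own convention: barriers are counted from the separated molecules; unless something else is named they are given in electronic energy with zero-point energy, in the gas phase, at ωB97M-V/def2-TZVP//B3LYP-D3(BJ)/def2-SVP. I want the cost of bending on file too, at the level of the geometry: the 23.1 kcal/mol of electronic energy to distort partner A, the 5.6 kcal/mol of electronic energy to distort partner B and the electronic interaction energy of -23.9 kcal/mol between them add up to the barrier of 4.8 kcal/mol in electronic energy above the separated molecules at B3LYP-D3(BJ)/def2-SVP in the gas phase. Across the functionals, on the geometries optimised at B3LYP-D3(BJ)/def2-SVP, the saddle point's and those of the minima on both sides, the barrier in electronic energy with zero-point energy above the separated molecules in the gas phase comes to 5.5 kcal/mol at B3LYP-D3(BJ)/def2-SVP, 7.5 kcal/mol at B3LYP-D3(BJ)/def2-TZVP, 11.7 kcal/mol at M06-2X/def2-TZVP, 11.2 kcal/mol at ωB97X-D/def2-TZVP and 8.7 kcal/mol at ωB97M-V/def2-TZVP. Where the product ends up belongs here as well: the calculation gives a reaction energy of -36.7 kcal/mol in electronic energy with zero-point energy between the separate, relaxed molecules of the two sides at ωB97M-V/def2-TZVP//B3LYP-D3(BJ)/def2-SVP in the gas phase. The value to keep for the climb is an 8.7 kcal/mol barrier in electronic energy with zero-point energy above the separated molecules at ωB97M-V/def2-TZVP//B3LYP-D3(BJ)/def2-SVP in the gas phase. The blind forecast of 9.5 kcal/mol for the barrier in electronic energy with zero-point energy above the separated molecules at ωB97M-V/def2-TZVP//B3LYP-D3(BJ)/def2-SVP in the gas phase came out 0.8 kcal/mol too high, which counts as a hit.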